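Two bonds change hands in this allyl vinyl sulfide: `CC(C)(C)[C:5]([S:2][CH2:9][CH:4]=[CH2:3])=[CH2:8]>>CC(C)(C)[C:5](=[S:2])[CH2:8][CH2:3][CH:4]=[CH2:9]`. As drawn, sulfur links an allyl group to a vinyl carbon that also carries a tert-butyl group, and the product is a thioketone with a butenyl chain. C8-C3 forms and S2-C9 breaks. The reacting atoms make a ring of six atoms at the transition state, in a boat shape.

Reactant end of the path, transition state, product end: in that order, the Wiberg orders (IAO basis, at B3LYP-D3(BJ)/def2-SVP) of the bonds that change: C8-C3 0.01, 0.40, 0.99; S2-C9 0.97, 0.39, 0.01; C5-S2 1.04, 1.40, 1.85; C9-C4 1.05, 1.50, 1.97; C8-C5 1.89, 1.48, 1.03; C4-C3 1.95, 1.44, 1.03.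

S2-C9 is the bond from sulfur to the allylic methylene group, and C8-C3 joins the two terminal methylene carbons of the drawing. In the calculation, among the bonds that form or break the one furthest along at the transition state is S2-C9, which breaks, at 60% of its change in bond order; the one least far along is C8-C3, which forms, at 40%. C8-C3 makes up 74% of the stretching of the two forming and breaking bonds in the transition state's imaginary mode (387i cm-1): the largest share.

Again reactant end, transition state, product end of the path: the labelled atoms' IAO charges, at B3LYP-D3(BJ)/def2-SVP, in e: C8 -0.33, -0.27, -0.25; C5 -0.08, -0.07, -0.01; S2 0.11, -0.08, -0.09; C9 -0.31, -0.25, -0.30; C4 -0.12, -0.14, -0.13; C3 -0.29, -0.24, -0.23.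

S2 is the sulfur, sitting between the allylic methylene group and the carbon that holds the tert-butyl group; in the product it is the end of the thiocarbonyl group. On the computed path, the largest shift toward negative charge among the labelled atoms on the way to the transition state is S2's: 0.19 e. By the transition state the larger part of the shift in charge on the labelled atoms has taken place. The Wiberg orders of an atom's own changing bonds, summed at the reactant end of the path, then at the transition state, then at the product end: S2 (S2-C9 and C5-S2): 2.01, 1.79, 1.86, with a value at the transition state that is neither its lowest nor its highest by as much as 0.10.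

For the passage of the sulfide through the six-atom ring to the thioketone, the calculation gives a barrier in electronic energy above the reactant at its lowest located minimum at ωB97M-V/def2-TZVP//B3LYP-D3(BJ)/def2-SVP in the gas phase that comes to 31.6 kcal/mol.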